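Reading the drawing for what sits at the reacting atoms: `Fc1ccc(/[C:1]([CH:11]=[CH2:6])=[CH:9]/[CH:5]=[CH:10]\[CH3:8])cc1>>Fc1ccc([C:1](=[CH:11]/[CH3:6])/[CH:9]=[CH:5]\[CH:10]=[CH2:8])cc1`. On the left, C8 is a methyl carbon attached to C10, and H8 is one of its three hydrogens. C6 is the methylene end of a vinyl group whose other carbon, C11, is attached to C1. C1 also carries a para-fluorophenyl group and bears no hydrogen. As drawn, from left to right, this step is a [1,7]-sigmatropic hydrogen shift.

The reactant is an open-chain triene. Its seven chain carbons run C8, C10, C5, C9, C1, C11, C6, with the aryl group as the one branch, on C1. The three double bonds stand at C10-C5, C9-C1 and C11-C6. The single bonds C5-C9 and C1-C11 join these, and C8-C10 ties on the methyl carbon. C10, C5, C9 and C11 each bear one hydrogen. H8 leaves C8 for C6, the other end of the chain: the C8-H8 bond breaks and the H8-C6 bond forms. No carbon-carbon bond forms or breaks, and the benzene ring and its fluorine hold no bond that changes. The other six changes are all between carbons of the chain. Each of C8-C10, C5-C9 and C1-C11 rises to a double bond, and each of C10-C5, C9-C1 and C11-C6 drops to a single bond. The product is again an open-chain triene on the same carbon skeleton, with the aryl group on C1. New in it are a methylene end at C8, which now bears two hydrogens, and a methyl group on C11, whose carbon C6 now bears three, the former H8 among them.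

On geometries from B3LYP-D3(BJ)/def2-SVP throughout: electronic energies in the gas phase, with barriers from the reactant at its lowest located minimum. This step's barrier is 21.8 kcal/mol at B3LYP-D3(BJ)/def2-SVP and 27.8 kcal/mol at ωB97M-V/def2-TZVP: it moves by +6.0 kcal/mol. Among the 151 steps of its class computed alike the median move is +6.5 kcal/mol; between +5.7 kcal/mol and +7.3 kcal/mol lie eight of ten: this step lies inside that span. What to allow for on a next step of this class computed alike: 0.8 kcal/mol around the barrier at B3LYP-D3(BJ)/def2-SVP with the class's median added, as in eight of ten or more of these steps. For this step the sum is 28.3 kcal/mol and the barrier at ωB97M-V/def2-TZVP 27.8 kcal/mol: 0.5 kcal/mol apart, within the allowance.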